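Question: how high is the barrier for the addition of `C/[N:8]=[N+:6](\C)[N-:9]C(C)=O` to `C[C:4]#[C:2]C`, which gives `CC(=O)N1C(C)=C(C)N(C)N1C`, and what does each level of theory make of that saddle point?

Two bonds have to be made, N8-C4 and N9-C2, and no bond breaks outright: N8-N6 drops to a single bond and C4-C2 drops to a double bond. The structures show where this happens. In the first reactant the three nitrogens form a chain, with N9 at one end bearing the acetyl group and the formal negative charge, N6 in the middle bearing a methyl group and the formal positive charge, and N8 at the other end bearing a methyl group. In the second reactant C4 and C2 are joined by a triple bond, and each bears a methyl group. Joining N8 to C4 and N9 to C2 closes a ring of five atoms in the product. At the saddle point the reacting atoms form a ring of five atoms as well.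

The saddle point and the minima on both sides were optimised at B3LYP-D3(BJ)/def2-SVP in the gas phase, and every other level below is a single point on those geometries. What barrier does each level give? What reaction energy? By how much does each level differ from the geometry's own?

What follows is electronic energy at B3LYP-D3(BJ)/def2-SVP in the gas phase wherever nothing else is named, with each barrier counted from the separated molecules. The step starts with a barrier of 7.2 kcal/mol in electronic energy above the separated molecules at B3LYP-D3(BJ)/def2-SVP in the gas phase. The next single point gives a barrier of 12.9 kcal/mol in electronic energy above the separated molecules at B3LYP-D3(BJ)/def2-TZVP//B3LYP-D3(BJ)/def2-SVP in the gas phase. Turning to another functional, the calculation arrives at a barrier of 9.7 kcal/mol in electronic energy above the separated molecules at M06-2X/6-31G(d)//B3LYP-D3(BJ)/def2-SVP in the gas phase. Two single points remain, and the former of them yields a barrier of 13.6 kcal/mol in electronic energy above the separated molecules at ωB97X-D/6-311+G(d,p)//B3LYP-D3(BJ)/def2-SVP in the gas phase. The series closes with a barrier of 15.9 kcal/mol in electronic energy above the separated molecules at ωB97X-D/def2-TZVP//B3LYP-D3(BJ)/def2-SVP in the gas phase.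

Now the reaction energies, in the same order. The step comes with a reaction energy of -65.1 kcal/mol in electronic energy between the separate, relaxed molecules of the two sides at B3LYP-D3(BJ)/def2-SVP in the gas phase. Next stands a reaction energy of -55.2 kcal/mol in electronic energy between the separate, relaxed molecules of the two sides at B3LYP-D3(BJ)/def2-TZVP//B3LYP-D3(BJ)/def2-SVP in the gas phase. The third value is a reaction energy of -68.6 kcal/mol in electronic energy between the separate, relaxed molecules of the two sides at M06-2X/6-31G(d)//B3LYP-D3(BJ)/def2-SVP in the gas phase. The fourth is a reaction energy of -64.7 kcal/mol in electronic energy between the separate, relaxed molecules of the two sides at ωB97X-D/6-311+G(d,p)//B3LYP-D3(BJ)/def2-SVP in the gas phase. The series ends with a reaction energy of -62.4 kcal/mol in electronic energy between the separate, relaxed molecules of the two sides at ωB97X-D/def2-TZVP//B3LYP-D3(BJ)/def2-SVP in the gas phase.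

That leaves the shifts of the barrier, again level by level. Set against B3LYP-D3(BJ)/def2-SVP, B3LYP-D3(BJ)/def2-TZVP//B3LYP-D3(BJ)/def2-SVP raises the barrier, counted from the separated molecules, by 5.7 kcal/mol, both in electronic energy in the gas phase. Second in the order, set against B3LYP-D3(BJ)/def2-SVP, M06-2X/6-31G(d)//B3LYP-D3(BJ)/def2-SVP raises the barrier, counted from the separated molecules, by 2.4 kcal/mol, both in electronic energy in the gas phase. Third in the order, set against B3LYP-D3(BJ)/def2-SVP, ωB97X-D/6-311+G(d,p)//B3LYP-D3(BJ)/def2-SVP raises the barrier, counted from the separated molecules, by 6.4 kcal/mol, both in electronic energy in the gas phase. Fourth in the order, set against B3LYP-D3(BJ)/def2-SVP, ωB97X-D/def2-TZVP//B3LYP-D3(BJ)/def2-SVP raises the barrier, counted from the separated molecules, by 8.6 kcal/mol, both in electronic energy in the gas phase.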